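We begin at the reactant end of the path and write the whole step on the board: `Brc1ccc(/[CH:5]=[CH:8]/[CH2:9][S:3][C:4]#[N:6])cc1>>Brc1ccc([C@H:5]([N:6]=[C:4]=[S:3])[CH:8]=[CH2:9])cc1`. On the left stands `[N:6]#[C:4][S:3][CH2:9]/[CH:8]=[CH:5]/c1ccc(Br)cc1`, so let us walk along its chain. A benzene ring with a bromine atom at the para position carries C5, C5 is double-bonded to C8, C8 is joined to the methylene carbon C9, C9 carries S3, S3 is bonded to C4, and C4 is triple-bonded to N6. That makes a chain of six atoms running from C5 to N6. On the right stands `[CH2:9]=[CH:8][C@@H:5]([N:6]=[C:4]=[S:3])c1ccc(Br)cc1`. Here C5 holds the ring, a hydrogen, N6 and C8; C8 is double-bonded to C9, now a terminal methylene; and N6, C4 and S3 lie in a row joined by double bonds.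

The step drawn here, read from left to right, is a [3,3]-sigmatropic rearrangement of an allylic cyanate or thiocyanate to an isocyanate or isothiocyanate.

Comparing the two sides, we see that one new bond, N6-C5, forms, and S3-C9 breaks. Around these two, C8-C5 drops to a single bond, C9-C8 rises to a double bond, C4-S3 rises to a double bond, and the triple bond N6-C4 becomes a double bond. C4 keeps both its neighbours, S3 and N6. The reacting atoms C5, C8, C9, S3, C4 and N6 form a ring of six atoms at the transition state.

To walk the path we fix our terms: energies are given in electronic energy at B3LYP-D3(BJ)/def2-SVP in the gas phase and a barrier is counted from the minimum at the reactant end of the path, unless something else is named. For the bonds, bond orders are Wiberg bond orders in the IAO basis and charges are IAO charges.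

We put our eyes on N6 and C5, and on S3 and C9: 3% of the way along the stretch of the path in which the bonds change, the electronic energy at B3LYP-D3(BJ)/def2-SVP in the gas phase lies 5.7 kcal/mol above the minimum at the reactant end of the path; N6-C5 measures 2.78 Å (bond order 0.02), S3-C9 measures 2.01 Å (0.82).

Do N6-C5 and S3-C9 change together, or one after the other? Along the path N6-C5 lags behind S3-C9. Each bond has its own mark on the stretch: S3-C9 is half changed at 30% of the stretch of the path in which the bonds change, and N6-C5 is half changed at 63% of that stretch.

Where does the transition state lie? 54% of that stretch lies before the transition state. We come back to N6-C5 and S3-C9 at the top of the climb: 54% of the way along the stretch of the path in which the bonds change, the electronic energy at B3LYP-D3(BJ)/def2-SVP in the gas phase lies 17.8 kcal/mol above the minimum at the reactant end of the path; N6-C5 measures 2.12 Å (bond order 0.32), S3-C9 measures 2.83 Å (0.20). The calculation gives a barrier that comes to 17.8 kcal/mol above the minimum at the reactant end of the path, in electronic energy at B3LYP-D3(BJ)/def2-SVP in the gas phase. Beside it stands a barrier that comes to 26.4 kcal/mol above the minimum at the reactant end of the path, in electronic energy at ωB97M-V/def2-TZVP//B3LYP-D3(BJ)/def2-SVP in the gas phase.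

How far have the two bonds come at the transition state, counted by bond order? The two forming and breaking bonds have made 56% of their change in bond order at the transition state, on average: by that measure (under 40% early, over 60% late) it is central; where it lies on the way, in per cent of the stretch, is another measure. And which of N6-C5 and S3-C9 has come further there? At the transition state, N6-C5 is less advanced than S3-C9.

As for height, at 54% of the stretch of the path in which the bonds change, the path is not yet at its end: the energy there lies 23.7 kcal/mol above the minimum at the product end of the path. The whole step carries a -5.9 kcal/mol reaction energy between the minima at the two ends of the path, in electronic energy at B3LYP-D3(BJ)/def2-SVP in the gas phase. This step's reaction energy is better taken from ωB97M-V/def2-TZVP, which on the same geometries gives -0.2 kcal/mol.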